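Which bonds does the step `CS[C:5](=[S:3])[O:6][c:2]1ccc(-c2ccc(Cl)cc2)cc1>>CS[C:5]([S:3][c:2]1ccc(-c2ccc(Cl)cc2)cc1)=[O:6]` make and break, and what sits at the atoms that carry them?

C2-S3 has to form and C2-O6 has to break. As drawn, from left to right, this step is a 1,3 shift of an aryl group from oxygen to sulfur in O-aryl thiono compounds.

The reactant `CS[C:5](=[S:3])[O:6][c:2]1ccc(-c2ccc(Cl)cc2)cc1` has the carbon C5 with three substituents: a methylthio group, S3 held by a double bond, and O6 held by a single bond. O6 links C5 to the aryl group and has no other partner. C2 is the ring carbon at that link: it belongs to a six-membered benzene ring, has two ring carbons as neighbours, and bears O6 in place of a hydrogen. The para position of that ring, counted from C2, carries a second benzene ring, and this second ring has a chlorine atom para to the bond between the rings. S3 in the reactant is a terminal atom, bonded to C5 alone.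

In the product `CS[C:5](=[O:6])[S:3][c:2]1ccc(-c2ccc(Cl)cc2)cc1`, C2-S3 is the new bond and C2 bears S3 where it bore O6. O6-C5 rises to a double bond, which leaves O6 bonded to C5 alone. C5-S3 drops to a single bond, and S3 now bridges C2 and C5.

The geometries come from B3LYP-D3(BJ)/def2-SVP; the barriers, electronic energies in the gas phase, count from the reactant at its lowest located minimum. +1.6 kcal/mol: by so much this step's barrier moves from B3LYP-D3(BJ)/def2-SVP, 40.1 kcal/mol, to ωB97M-V/def2-TZVP, 41.7 kcal/mol. Computed alike, 253 steps of its class show a median move of +1.6 kcal/mol; eight of ten of those steps lie between +1.0 kcal/mol and +2.2 kcal/mol: this step lies inside that span. Take what B3LYP-D3(BJ)/def2-SVP gives for the barrier of a next step computed alike, add the class's median, and the result estimates the ωB97M-V/def2-TZVP barrier within an allowance of 0.6 kcal/mol: the sum lay that near in eight of ten or more of the steps counted. The bare distance between this step's two barriers is 1.6 kcal/mol; once the median is added the distance is 0.0 kcal/mol (the sum: 41.7 kcal/mol): within the allowance. This step belongs to the 253 steps counted.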